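`COc1ccc([C:1]#[N+:4][CH2-:8])cc1.C[C:3]#[CH:2]>>COc1ccc([C:1]2=[N:4][CH2:8][C:3](C)=[CH:2]2)cc1`

`COc1ccc([C:1]#[N+:4][CH2-:8])cc1.CS[C:3]#[CH:2]>>COc1ccc([C:1]2=[N:4][CH2:8][C:3](SC)=[CH:2]2)cc1`

Each of the two reactions drawn here, read from left to right, is a 1,3-dipolar cycloaddition of a nitrile ylide to an alkyne.

The single change between the two structures lies on C3 of the alkyne: the methyl member carries a methyl group there, the methylthio member a methylthio group, bonded to C3 through its sulfur atom. The rest of the drawing is common to both. The alkyne is terminal in each case, with a hydrogen atom on C2. Its partner is the same nitrile ylide, a chain of C1, N4 and C8. C1 bears a para-methoxyphenyl ring and is triply bonded to N4, which carries a formal positive charge, while C8 is a methylene end with a formal negative charge.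

In both members two bonds form. C1-C2 forms between the aryl-bearing carbon of the ylide and the terminal carbon of the alkyne. C8-C3 forms between the methylene end and the carbon that bears the varied group, which places that group directly on an atom gaining a bond. No bond breaks. C2-C3, a triple bond in the alkyne, drops to a double bond in the product. The carbon-nitrogen triple bond of the ylide appears as a double bond, and the formal charges are gone.

Each product holds a five-membered ring with one nitrogen atom, two double bonds and one methylene group. The para-methoxyphenyl ring stands on the carbon of the carbon-nitrogen double bond, and the methyl or methylthio group stands on the alkene carbon next to the methylene group.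

The two barriers have the same kind of zero: the separated molecules; the geometries come from B3LYP-D3(BJ)/def2-SVP for both kinds of energy, the harmonic frequencies from the same level; the level B3LYP-D3(BJ)/def2-SVP and the gas phase apply to every barrier here; gaps of 1.0 kcal/mol or less are left uncalled; for the free energies every molecule counts as an ideal gas at 1 atm and 298.15 K; two freely moving molecules have become one body at the saddle point, which trades translation and rotation for vibration, and the free energy counts this trade where the electronic energy does not.

The methyl member comes to a barrier of 7.8 kcal/mol in electronic energy, the methylthio member to one of 2.0 kcal/mol; the methylthio member's is the lower by 5.8 kcal/mol.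

The barriers in free energy are 18.8 kcal/mol for the methyl member and 13.7 kcal/mol for the methylthio member; between the two lies a gap of 5.1 kcal/mol, the methylthio member being the lower.

From electronic energy to free energy the methyl member's barrier moves by +11.0 kcal/mol and the methylthio member's by +11.7 kcal/mol; the gap, the methylthio member's barrier less the methyl member's, goes from -5.8 kcal/mol to -5.1 kcal/mol: a move of 0.7 kcal/mol.

With 164 pairs of 191 reactions of this class counted, a single barrier moves by a median of 12.4 kcal/mol, the gap of a pair by a median of 0.5 kcal/mol, signs left aside; eight of ten gaps stay within 1.1 kcal/mol; among the 113 pairs with a called gap in electronic energy the order is the same in free energy for 100, the other way round for 1 and too close to call for 12; this pair is among those counted.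

Should a further pair of this class come up, the gap in electronic energy stands for the gap in free energy, give or take 1.1 kcal/mol in eight cases of ten; against a gap's 0.5 kcal/mol, a barrier's own median move is 12.4 kcal/mol: twice as much or more; these numbers leave aside how near the harmonic treatment comes to the truth.

This pair's own move of the gap, 0.7 kcal/mol, lies within the 1.1 kcal/mol that covers eight cases of ten; the methylthio member has the lower barrier in electronic energy and in free energy alike: the order holds.

How often such an estimate holds was counted on some computed cases of the class; for further cases it may hold less often.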